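Put this step on the board and read it with me: `C[CH:4]([CH3:7])[S@@:8](C)=[N:9]C(=O)c1cccnc1>>C[CH:4]=[CH2:7].C[S:8][NH:9]C(=O)c1cccnc1`. The forecaster reasoned that N9 would act as an internal base and pull H7 off C7 while C4-S8 would break in the same motion.

As drawn, from left to right, this step is a syn elimination of a sulfilimine over five centres, the nitrogen taking the beta hydrogen, giving an alkene and a sulfenamide.

What can you read off the drawing? In the reactant, S8 carries a methyl group, the secondary carbon C4 and a double bond to N9. N9 bears the acyl group with the pyridine ring, and C7 is a methyl carbon on C4 that holds H7. As drawn, H7-N9 forms, H7-C7 breaks, C4-S8 breaks, C7-C4 rises to a double bond and S8-N9 drops to a single bond.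

How high a barrier should you look for from the structures alone? The forecaster argued that the carbonyl would draw electron density from N9 and make it a weaker internal base. It reasoned that the polarized sulfur-nitrogen bond would still be weak and the sulfenamide a good fragment, so these features should ease the barrier. It also expected the substituted carbon C4 to help by giving some stabilization to the developing alkene. The forecaster concluded that these arguments were enough to name one firm figure for the barrier.

And the geometry? The forecaster pictured H7 roughly midway between C7 and N9. It expected H7-C7 to come out longer than H7-N9 at the saddle point. Such a geometry would make the transition state central, with neither end of the path clearly favoured.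

Now leave the structures and turn to the calculation. The setting, unless another is named: enthalpy, ωB97M-V/def2-TZVP//B3LYP-D3(BJ)/def2-SVP, the gas phase, with a barrier measured from the reactant at its lowest located minimum. The saddle point on this path has a single imaginary frequency of 833i cm-1.

How high is the climb? The calculation gives a barrier of 30.3 kcal/mol above the reactant at its lowest located minimum, in enthalpy at ωB97M-V/def2-TZVP//B3LYP-D3(BJ)/def2-SVP in the gas phase. The blind forecast of 25.0 kcal/mol for the barrier in enthalpy above the reactant at its lowest located minimum at ωB97M-V/def2-TZVP//B3LYP-D3(BJ)/def2-SVP in the gas phase turned out 5.3 kcal/mol too low. For the whole step you get a reaction energy of 3.5 kcal/mol between the separate, relaxed molecules of the two sides, in enthalpy at ωB97M-V/def2-TZVP//B3LYP-D3(BJ)/def2-SVP in the gas phase.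

Now look closely at the atoms around H7. Take the bond that H7 leaves: the path starts with H7-C7 measuring 1.10 Å at the reactant end of the path, and the saddle point has H7-C7 measuring 1.28 Å at the transition state. On that bond, the forecast of 1.35 Å for H7-C7 turned out 0.07 Å too long, which counts as a hit.

What about the bond that H7 is making? The optimised saddle point has H7-N9 measuring 1.42 Å, and the path ends with H7-N9 measuring 1.02 Å at the product end of the path. The blind forecast of 1.30 Å for H7-N9 at the transition state turned out 0.12 Å too short. The guess that H7-C7 would come out longer than H7-N9 at the saddle point did not hold.

Where does that leave sulfur? The path begins with C4-S8 measuring 1.85 Å at the reactant end of the path and reaches C4-S8 measuring 2.45 Å at the transition state. The four atoms from H7 to S8 show an angle H7-C7-C4-S8 of -8° at the transition state. In the imaginary mode, the motion is carried by the hydrogen: of the stretching of the three forming and breaking bonds in the imaginary mode, H7-N9 makes up 56%. Of the stretching of the three forming and breaking bonds in the imaginary mode, C4-S8 makes up 1%.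

Now for the electrons. By bond order is meant the Wiberg bond order in the IAO basis, by charge the IAO charge, at B3LYP-D3(BJ)/def2-SVP. Sulfur goes from 0.86 e on S8 at the reactant end of the path to 0.50 e on S8 at the transition state, and C4 goes from -0.17 e on C4 at the reactant end of the path to -0.04 e on C4 at the transition state.

How far has each bond come? At the saddle point you find H7-N9 with a bond order of 0.35, H7-C7 with a bond order of 0.54 and C4-S8 with a bond order of 0.41, and the carbon-carbon link has C7-C4 with a bond order of 1.34. As fractions of the whole change, H7-N9 has covered 41% of the way to its product bond order. Likewise, H7-C7 has covered 44% of the way to its product bond order. For the sulfur side, C4-S8 has covered 55% of the way to its product bond order. At the transition state, H7-C7 and H7-N9 are about equally far along, and along the path H7-C7 and H7-N9 change together. Across all three, on average the three forming and breaking bonds stand at 46% of their change in bond order at the transition state, with a synchronicity of 0.91 at the transition state. The path has a single stage.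

So where on the path does the saddle point stand? The blind forecast that the transition state would be central holds: the saddle point is central.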